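`CC/[N:4]=[C:2](\C)[O:1][C:7](=O)C(F)F`

The question is this: in a step that carries an acyl group from oxygen to nitrogen, how high is the barrier in seven members that differ in the group on C7, and which other quantity goes along with that barrier?

In every member C2 bears a methyl group and N4 an ethyl group, O1 links C2 to C7, and C7 carries its own carbonyl oxygen and the group that varies. Drawn for the difluoromethyl member, the step is `CC/[N:4]=[C:2](\C)[O:1][C:7](=O)C(F)F>>CC[N:4]([C:2](C)=[O:1])[C:7](=O)C(F)F`. N4-C7 forms and O1-C7 breaks. C2-O1 rises to a double bond and C2-N4 drops to a single bond. N4 thus ends up bonded to both carbonyl carbons, C2 and C7, and it keeps its ethyl group.

What differs sits on C7, the carbon that changes partner. The groups on C2 and N4 stay the same throughout. The atom that ties the varied group to C7 is a carbon in all seven members, and what stands on that carbon sorts them into three sets as drawn. In the first set that carbon is saturated and bears fluorine or oxygen: two fluorines in the difluoromethyl member, two methoxy groups in the dimethoxymethyl member `CC/N=C(\C)OC(=O)C(OC)OC`, and one acetoxy group in the acetoxymethyl member `CC/N=C(\C)OC(=O)COC(C)=O`. In the second set it bears carbon and hydrogen alone: it holds three methyl groups in the tert-butyl member `CC/N=C(\C)OC(=O)C(C)(C)C` and is a methylene of an unbranched chain in the propyl member `CCCC(=O)O/C(C)=N/CC`. In the third set it is unsaturated: a ring carbon opposite the ring nitrogen in the 4-pyridyl member `CC/N=C(\C)OC(=O)c1ccncc1`, and a carbon triple-bonded to nitrogen in the cyano member `CC/N=C(\C)OC(=O)C#N`.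

How high, then, is the barrier in each case, and do members of one set lie close to each other? Now to the energies: here the level is ωB97M-V/def2-TZVP//B3LYP-D3(BJ)/def2-SVP in the gas phase, energies are told in electronic energy and a barrier is measured from the reactant at its lowest located minimum, save where something else is named. For the two groups that carry a pair of fluorines or a pair of methoxy groups, the barrier in electronic energy above the reactant at its lowest located minimum at ωB97M-V/def2-TZVP//B3LYP-D3(BJ)/def2-SVP in the gas phase for the difluoromethyl member, 12.1 kcal/mol, is lower than that for the dimethoxymethyl member, 16.4 kcal/mol. For the group with three methyl groups the calculation gives a barrier of 18.9 kcal/mol in electronic energy above the reactant at its lowest located minimum at ωB97M-V/def2-TZVP//B3LYP-D3(BJ)/def2-SVP in the gas phase for the tert-butyl member. Between the 4-pyridyl and the propyl group, the barrier in electronic energy above the reactant at its lowest located minimum at ωB97M-V/def2-TZVP//B3LYP-D3(BJ)/def2-SVP in the gas phase for the 4-pyridyl member, 20.5 kcal/mol, and that for the propyl member, 19.6 kcal/mol, are about the same. Between the acetoxymethyl and the cyano group, the barrier in electronic energy above the reactant at its lowest located minimum at ωB97M-V/def2-TZVP//B3LYP-D3(BJ)/def2-SVP in the gas phase for the cyano member, 15.9 kcal/mol, is lower than that for the acetoxymethyl member, 18.3 kcal/mol. The seven members span a range of 8.4 kcal/mol between the lowest and the highest value of the barrier in electronic energy above the reactant at its lowest located minimum at ωB97M-V/def2-TZVP//B3LYP-D3(BJ)/def2-SVP in the gas phase in the series.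

For what comes next, by bond order is meant the Wiberg bond order in the IAO basis, by charge the IAO charge, at B3LYP-D3(BJ)/def2-SVP. How far have the two bonds at C7 come at the saddle point? The transition state is central in all seven members. For the difluoromethyl group, the two forming and breaking bonds have made 41% of their change in bond order on average at the transition state of the difluoromethyl member, and N4-C7 and O1-C7 are about equally far along at the transition state of the difluoromethyl member. Next stand two further groups on a saturated carbon: the two forming and breaking bonds have made 41% of their change in bond order on average at the transition state of the dimethoxymethyl member, and the two forming and breaking bonds have made 42% of their change in bond order on average at the transition state of the tert-butyl member. With the ring on C7, the two forming and breaking bonds have made 44% of their change in bond order on average at the transition state of the 4-pyridyl member. At the transition state of the 4-pyridyl member, O1-C7 and N4-C7 are about equally far along. For the unbranched chain, the two forming and breaking bonds have made 44% of their change in bond order on average at the transition state of the propyl member. With the acetoxy group on the chain, the two forming and breaking bonds have made 43% of their change in bond order on average at the transition state of the acetoxymethyl member. O1-C7 and N4-C7 are about equally far along at the transition state of the acetoxymethyl member. With the triple bond beside C7, the two forming and breaking bonds have made 42% of their change in bond order on average at the transition state of the cyano member.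

How evenly do the two bonds change? The difluoromethyl group has a synchronicity of 0.99 at the transition state of the difluoromethyl member, and the dimethoxymethyl group has a synchronicity of 0.93 at the transition state of the dimethoxymethyl member. Then stand a synchronicity of 0.93 at the transition state of the tert-butyl member and a synchronicity of 0.97 at the transition state of the 4-pyridyl member. The two remaining chains show a synchronicity of 0.89 at the transition state of the propyl member and a synchronicity of 0.97 at the transition state of the acetoxymethyl member. The set is completed by a synchronicity of 0.99 at the transition state of the cyano member.

One quantity remains, the energy of the whole step, product against reactant. Each product is drawn with N4 carrying two carbonyl groups, and each reactant with the chain of C7, O1, C2 and N4. Computed for the group with two fluorines, the step has a reaction energy for the difluoromethyl member of -19.9 kcal/mol in electronic energy between the reactant and the product, each at its lowest located minimum at ωB97M-V/def2-TZVP//B3LYP-D3(BJ)/def2-SVP in the gas phase. With two methoxy groups on that carbon there is a reaction energy for the dimethoxymethyl member of -19.0 kcal/mol in electronic energy between the reactant and the product, each at its lowest located minimum at ωB97M-V/def2-TZVP//B3LYP-D3(BJ)/def2-SVP in the gas phase. The three methyl groups come with a reaction energy for the tert-butyl member of -10.2 kcal/mol in electronic energy between the reactant and the product, each at its lowest located minimum at ωB97M-V/def2-TZVP//B3LYP-D3(BJ)/def2-SVP in the gas phase. For the ring the calculation gives a reaction energy for the 4-pyridyl member of -14.2 kcal/mol in electronic energy between the reactant and the product, each at its lowest located minimum at ωB97M-V/def2-TZVP//B3LYP-D3(BJ)/def2-SVP in the gas phase. The unbranched chain has a reaction energy for the propyl member of -16.0 kcal/mol in electronic energy between the reactant and the product, each at its lowest located minimum at ωB97M-V/def2-TZVP//B3LYP-D3(BJ)/def2-SVP in the gas phase. The chain with the acetoxy group has a reaction energy for the acetoxymethyl member of -18.0 kcal/mol in electronic energy between the reactant and the product, each at its lowest located minimum at ωB97M-V/def2-TZVP//B3LYP-D3(BJ)/def2-SVP in the gas phase. The cyano group, finally, has a reaction energy for the cyano member of -20.9 kcal/mol in electronic energy between the reactant and the product, each at its lowest located minimum at ωB97M-V/def2-TZVP//B3LYP-D3(BJ)/def2-SVP in the gas phase.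

Does the reaction energy go along with the barrier here?

Among the seven members, in thirteen of the fourteen pairs that differ in both, the lower barrier in electronic energy above the reactant at its lowest located minimum at ωB97M-V/def2-TZVP//B3LYP-D3(BJ)/def2-SVP in the gas phase goes with the lower reaction energy between the reactant and the product, each at its lowest located minimum, in the other one with the higher; in three further pairs the barrier differs though the reaction energy does not.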